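What changes, atom by atom, between the two sides of this step: `C/[N:9]=[C:5](\C1CCC1)[O:2][C:8](C)=O>>C[N:9]([C:5](C1CCC1)=[O:2])[C:8](C)=O`?

The step drawn here, read from left to right, is a Mumm rearrangement.

Let us take it patiently, beginning with the groups around the reacting atoms. A cyclobutane ring sits on C5, a methyl group sits on N9, and C8 is the carbonyl carbon of an acetyl group. On the left, the reactant `C/[N:9]=[C:5](/[O:2][C:8](C)=O)C1CCC1` is an isoimide. Its carbon C8 is bonded to O2, and O2 is joined to C5 by a single bond. C5 is double-bonded to N9. Read along the chain, C5 and O2 stand between N9 and C8, and N9 carries no bond to C8 on this side. On the right, the product `C[C:8](=O)[N:9](C)[C:5](=[O:2])C1CCC1` is an imide, with N9 bonded to two carbonyl carbons, C5 and C8. One bond forms and one breaks at C8: N9-C8 is the new bond, and O2-C8 is lost. At C5 the drawing changes as well: C5-O2 rises to a double bond, and C5-N9 drops to a single bond. O2 is now a carbonyl oxygen, bonded to C5 alone. Both molecules are neutral, and they are isomers, with one molecule on each side of the arrow.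

Throughout this class one molecule becomes another; a single level serves throughout, B3LYP-D3(BJ)/def2-SVP in the gas phase, for geometries and harmonic frequencies too; both reaction energies are taken between the reactant and the product, each at its lowest located minimum, the reactant side's energy being taken off the product side's; free energies are for ideal gases at 298.15 K, each species at 1 atm. For this step the calculation gives a reaction energy of -20.3 kcal/mol in electronic energy and of -18.2 kcal/mol in free energy: its correction is +2.1 kcal/mol. By itself the entropy term is +1.4 kcal/mol: no molecule is gained or lost, so little free motion is traded for vibration or back; the remaining +0.7 kcal/mol of the correction comes from zero-point energy and thermal enthalpy. Across all classes, over 14,077 computed steps in which one molecule becomes another (none larger than 26 non-hydrogen atoms), the median correction is 0.0 kcal/mol, four in five from -1.7 kcal/mol to +2.8 kcal/mol; for a step whose class is not counted, that gives: the electronic reaction energy as it stands, margin 2.8 kcal/mol. Counting this class alone, 147 steps give a median correction of +1.7 kcal/mol, four in five between +1.0 kcal/mol and +2.3 kcal/mol; the step told here stands inside that range. The finer rule puts the reaction energy in free energy of a further step of the class at its electronic reaction energy plus 1.7 kcal/mol, margin 0.7 kcal/mol, that range's farthest reach from its median; neither margin says how accurate a reaction energy is at this level: each measures the spread of the correction. This step by the coarser rule: -20.3 kcal/mol unchanged, against -18.2 kcal/mol from the calculation, a gap of 2.1 kcal/mol, inside that rule's margin of 2.8 kcal/mol. Worked with the class's median, -20.3 kcal/mol plus 1.7 kcal/mol comes to -18.6 kcal/mol, 0.4 kcal/mol from the computed -18.2 kcal/mol, inside the class's margin of 0.7 kcal/mol; of the two the class's rule lands nearer.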